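How far along its path does the saddle point of this step lie, and where does it stand among the steps of its class? At the reactant end of the path, before any bond has started to change, there is one molecule, `CN(C)C(=O)[C@H]1C[C@H]2C=C[C@@H]1C=C2`, and the step as drawn is `CN(C)C(=O)[C@H:7]1[CH2:11][C@@H:6]2[CH:1]=[CH:9][C@H:3]1[CH:8]=[CH:10]2>>CN(C)C(=O)[CH:7]=[CH2:11].[cH:6]1[cH:1][cH:9][cH:3][cH:8][cH:10]1`. The step drawn here, read from left to right, is a retro-Diels-Alder loss of an alkene from a bicyclooctadiene to an arene.

The reactant is a bicycle with two bridgehead carbons, C3 and C6, joined by three bridges of two atoms each. One bridge is the alkene C1-C9, with C1 bonded to C6 and C9 bonded to C3. The second is the alkene C8-C10, with C8 bonded to C3 and C10 bonded to C6. The third is saturated: C7 is bonded to C3, C11 is bonded to C6, and C7 and C11 are bonded to each other.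

C7 carries one hydrogen and the dimethylamide group, attached through its carbonyl carbon. C11 is a methylene carbon with two hydrogens. C3 and C6 each carry one hydrogen, and so do the four alkene carbons C1, C9, C8 and C10. The dimethylamide group is therefore the one substituent on the carbon skeleton, and it stands on C7, right next to the bridgehead C3.

Two bonds break: C6-C11 and C3-C7. These are the two bonds that tie the saturated bridge to the bridgeheads, so that bridge leaves as a unit. C7-C11 rises to a double bond, which gives the alkene `[CH2:11]=[CH:7]C(=O)N(C)C`, with the dimethylamide group on C7. The six remaining carbons, C6, C1, C9, C3, C8 and C10, make up the ring of `[cH:6]1[cH:1][cH:9][cH:3][cH:8][cH:10]1`. In that ring C6-C1, C6-C10, C9-C3 and C3-C8, drawn single in the reactant, gain double-bond character, while C1-C9 and C8-C10, drawn double in the reactant, become ring bonds of the same kind. Every hydrogen stays on the carbon that carries it. The two breaking bonds differ at one end: C7 carries the dimethylamide group, and C11 carries hydrogens alone.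

Counted from the minimum at the reactant end of the path, the energies are electronic, at B3LYP-D3(BJ)/def2-SVP in the gas phase; how far a bond has come is measured by the share made of its change in Wiberg bond order from end to end of the path. 22.6 kcal/mol up to the saddle point, -12.5 kcal/mol from end to end of the path. At the saddle point C6-C11 measures 1.93 Å (bond order 0.57) and C3-C7 measures 2.25 Å (bond order 0.39). The 43 steps of its class, computed alike, have a median of 50% for how far the two breaking bonds have come at the saddle point, and eight of ten lie between 49% and 50%; here it is 49% on the mean: this step lies at the lower edge of that span, within a point of its end. These steps split at their median reaction energy, -10.3 kcal/mol: the more downhill half has its saddle points at a median of 49%, the other half at 50%: within a point of each other: in this class the two halves do not part; this step is of the more downhill half. Beside two other classes computed alike, from the most downhill on, each with its median reaction energy and the median of how far the bonds have come at its saddle points: 223 steps of the kind a 1,3-dipolar cycloaddition of a nitrone to an alkyne: -43.3 kcal/mol, 31%; this step's own class, 43 steps: -10.3 kcal/mol, 50%; 49 steps of the kind a loss of carbon monoxide from a pyrrole-2,3-dione to an imidoylketene: +39.7 kcal/mol, 75%. A next step of this step's class has one point to allow for around the class's median: eight of ten or more of its steps keep within that. On the same geometries the more reliable ωB97M-V/def2-TZVP gives this step a barrier of 29.9 kcal/mol and a reaction energy of -6.2 kcal/mol. At ωB97M-V/def2-TZVP the median reaction energy for this step's class would be about -5 kcal/mol in place of -10.3 kcal/mol. At ωB97M-V/def2-TZVP the median reaction energy for the loss of carbon monoxide from a pyrrole-2,3-dione to an imidoylketene would be about +31 kcal/mol in place of +39.7 kcal/mol.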